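`o1nc(c2c1ncnc2N)-c1oc([c:3]c1)N(C(=O)Nc1cc(C(F)(F)F)ccc1)C[CH:1]=[CH2:6]`

Look at what sits around the reacting atoms. C3 is a furan ring carbon, and its neighbour in the ring carries the urea nitrogen. That nitrogen also carries the allyl group, with C1 as the inner alkene carbon and C6 as the terminal methylene. Here is the step as drawn: `o1nc(c2c1ncnc2N)-c1oc([c:3]c1)N(C(=O)Nc1cc(C(F)(F)F)ccc1)C[CH:1]=[CH2:6]>>c1cc(NC(=O)N2C[CH:1][CH2:6][c:3]3cc(oc23)-c2noc3c2c(N)ncn3)cc(C(F)(F)F)c1`.

Which bonds change? C6-C3 forms as a new bond, and C6-C1 drops to a single bond. In the product, C1 carries the radical. The step is a closure of a six-membered ring by an aryl radical on an allyl group.

What would you expect from these structures? You would expect a very reactive aryl-type sigma radical, and turning an alkene pi bond into a carbon-carbon sigma bond should be strongly exothermic. The forecaster reasoned that the transition state should be early and the intrinsic barrier small. It argued that ring constraints would raise this somewhat. The splayed angles of the five-membered furan ring should force the tether to stretch to bring C6 over C3. The urea nitrogen should add a torsional cost. The forecaster expected a low barrier, though one above that of an unconstrained intermolecular addition. The forming bond should be long at the transition state, perhaps slightly shortened by the tether.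

Now the transition state. The optimised structure shows C6-C3 at 2.33 Å in the transition state and C6-C1 at 1.35 Å in the transition structure. The guess of 2.27 Å for C6-C3 ended up 0.06 Å too short. Set that beside the two minima: the computation shows C6-C1 of length 1.32 Å at the path's start, and then C6-C3 at 1.50 Å at the product end of the path and C6-C1 at 1.49 Å in the path's last minimum.

How high does the barrier lie? Barriers start from the starting minimum, in gas-phase electronic energy. The source of both energies and geometries is a neural network potential, OrbMol v2. The computation finds a 3.5 kcal/mol barrier. The blind guess of 9.0 kcal/mol for the barrier lay 5.5 kcal/mol too high. The path was traced from a single starting conformer.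

And where does the step finish? You arrive at a reaction energy of -45.4 kcal/mol from one end of the path to the other. The potential stands in for ωB97M-V in def2-TZVPD.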